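`CC(C)(C)[N+:8](=[CH2:6])[O-:2].COC[C:9]#[CH:1]`

Let us put the four reactions on the board and look at what sits on the reacting atoms. One partner stays the same: the nitrone `[CH2:6]=[N+:8]([O-:2])C(C)(C)C`, with a tert-butyl group on N8, a methylene end at C6 doubly bonded to N8, and O2 singly bonded to N8 and carrying the formal negative charge. N8 carries the formal positive charge.

The other partner is a terminal alkyne. C1 carries only a hydrogen, so everything that differs sits on C9, the alkyne carbon that O2 will reach. Here is the methoxymethyl member: `CC(C)(C)[N+:8](=[CH2:6])[O-:2].COC[C:9]#[CH:1]>>COC[C:9]1=[CH:1][CH2:6][N:8](C(C)(C)C)[O:2]1`. A methoxymethyl group stands on C9, and a single methylene carbon lies between C9 and the ether oxygen. The cyclopropyl member, `CC(C)(C)[N+:8](=[CH2:6])[O-:2].C1CC1[C:9]#[CH:1]>>CC(C)(C)[N:8]1[CH2:6][CH:1]=[C:9](C2CC2)[O:2]1`, has a three-membered carbon ring joined to C9 through one of its ring carbons. The ethoxy member, `CC(C)(C)[N+:8](=[CH2:6])[O-:2].CCO[C:9]#[CH:1]>>CCO[C:9]1=[CH:1][CH2:6][N:8](C(C)(C)C)[O:2]1`, has an oxygen directly on C9, with the two-carbon chain beyond that oxygen. The ethyl member, `CC(C)(C)[N+:8](=[CH2:6])[O-:2].CC[C:9]#[CH:1]>>CC[C:9]1=[CH:1][CH2:6][N:8](C(C)(C)C)[O:2]1`, has a plain two-carbon chain on C9.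

So we can sort them as drawn. Three members join C9 to a carbon, and one joins C9 to an oxygen. Among the three carbon-bound groups, only methoxymethyl holds an oxygen at all.

The bond changes are common to all four. C6-C1 forms, O2-C9 forms, and the product carries a ring of five atoms: N8, C6, C1, C9 and O2. Within that ring C6-N8 drops to a single bond, and the triple bond between C1 and C9 ends as a double bond.

Before any energy, what would someone say from these drawings alone? The forecaster reasoned that the ethoxy oxygen would donate strongly into the triple bond and leave C1 nucleophilic and C9 electrophilic. The forecaster expected that this polarization would suit the nitrone, with electrophilic C6 meeting C1 and nucleophilic O2 meeting C9. The ethoxy member should then have the lowest barrier.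

The forecaster argued that cyclopropyl would be the most polarizable of the carbon groups and would conjugate with the developing pi system at C9 through its bent bonds. That should stabilise the transition state better than a plain alkyl chain, and it should put cyclopropyl second. The forecaster judged that the methoxymethyl group would withdraw electrons inductively through its oxygen and leave C9 slightly electron-poor. That should help O2 engage C9, and it should let methoxymethyl edge out ethyl. The forecaster assumed that ethyl would be a weak inductive donor with no such help, and that it would carry the highest barrier.

Now we need energies, and we fix the convention once. What follows is electronic energy at ωB97M-V/def2-TZVP on geometries from B3LYP-D3(BJ)/def2-SVP in the gas phase, with each barrier counted from the separated molecules, wherever nothing else is named.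

We turn to the heights of the four climbs. The blind forecast that the barriers would rise in the order the ethoxy member, the cyclopropyl member, the methoxymethyl member and the ethyl member does not hold: in rising order of the barrier in electronic energy above the separated molecules at ωB97M-V/def2-TZVP//B3LYP-D3(BJ)/def2-SVP in the gas phase: the ethoxy member, 10.7 kcal/mol, and the methoxymethyl member, 10.8 kcal/mol, about the same; the cyclopropyl member, 12.8 kcal/mol, and the ethyl member, 12.8 kcal/mol, about the same. Across the series that comes to a range of 2.1 kcal/mol between the lowest and the highest value of the barrier in electronic energy above the separated molecules at ωB97M-V/def2-TZVP//B3LYP-D3(BJ)/def2-SVP in the gas phase in the series. The four geometries also carry energies of their own, with a range of 2.9 kcal/mol between the lowest and the highest value of the barrier in electronic energy above the separated molecules at B3LYP-D3(BJ)/def2-SVP in the gas phase in the series.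

Which other quantity moves from member to member? We take them one at a time, beginning with the energy between the two sides of the reaction. In rising order of the reaction energy in electronic energy between the separate, relaxed molecules of the two sides at ωB97M-V/def2-TZVP//B3LYP-D3(BJ)/def2-SVP in the gas phase: the ethoxy member, -59.3 kcal/mol; the methoxymethyl member, -51.4 kcal/mol, and the ethyl member, -51.2 kcal/mol, and the cyclopropyl member, -50.6 kcal/mol, about the same.

Now we walk up to the saddle point and measure the two forming bonds, beginning with the one that reaches the oxygen. In rising order of the length of O2-C9 at the transition state: the ethyl member, 2.17 Å, and the methoxymethyl member, 2.17 Å, and the cyclopropyl member, 2.18 Å, about the same; the ethoxy member, 2.28 Å. The other forming bond we read member by member, with C6-C1 measuring 2.13 Å at the transition state of the methoxymethyl member and C6-C1 measuring 2.14 Å at the transition state of the cyclopropyl member. The remaining two have C6-C1 measuring 2.15 Å at the transition state of the ethoxy member and C6-C1 measuring 2.15 Å at the transition state of the ethyl member.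

Lengths are one ruler, and for the changes in bonding we want a second. Bond orders are Wiberg bond orders in the IAO basis, at B3LYP-D3(BJ)/def2-SVP. On that scale, on average the two forming bonds stand at 32% of their change in bond order at the transition state of the methoxymethyl member, and on average the two forming bonds stand at 32% of their change in bond order at the transition state of the cyclopropyl member. On average the two forming bonds stand at 32% of their change in bond order at the transition state of the ethyl member, and on average the two forming bonds stand at 29% of their change in bond order at the transition state of the ethoxy member. We open up that average into its two bonds: C6-C1 stands at 34% of its change in bond order, and O2-C9 stands at 23% of its change in bond order.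

A further quantity asks how evenly the two bonds change, and here we read a synchronicity of 0.81 at the transition state of the ethoxy member and a synchronicity of 0.84 at the transition state of the methoxymethyl member. The other two stand at a synchronicity of 0.85 at the transition state of the cyclopropyl member and a synchronicity of 0.86 at the transition state of the ethyl member. The transition state is early in all four members.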